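`Cl[C:10]1=[C:1](c2ccccc2)[O:2][C:3](=[O:9])[C:7]1=[O:8]`

Look first at what sits on the ring. Each reactant is drawn as a five-membered ring of C1, O2, C3, C7 and C10. C1 bears a phenyl group, C3 and C7 each bear a carbonyl oxygen (O9 and O8), and C10 bears the group that varies. The four reactants are the chloro member `O=C1OC(c2ccccc2)=C(Cl)C1=O`, the propanoyl member `CCC(=O)C1=C(c2ccccc2)OC(=O)C1=O`, the fluoro member `O=C1OC(c2ccccc2)=C(F)C1=O` and the ethoxycarbonyl member `CCOC(=O)C1=C(c2ccccc2)OC(=O)C1=O`.

Which bonds have to go? For the chloro member the whole change is `Cl[C:10]1=[C:1](c2ccccc2)[O:2][C:3](=[O:9])[C:7]1=[O:8]>>[O+:9]#[C-:3].Cl[C:10]([C:1](c1ccccc1)=[O:2])=[C:7]=[O:8]`, and the other three differ from it only in the group on C10. C3 leaves the ring with O9 as carbon monoxide, so O2-C3 and C3-C7 both break. O2-C1 rises to a double bond, C7-C10 rises to a double bond, C3-O9 rises to a triple bond, and C10-C1 drops to a single bond.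

Where does the varied group stand relative to all this? C10 is bonded to C7 and to C1. So the group sits on neither breaking bond, yet its carbon is a direct neighbour of C7. As drawn, the members fall into two pairs: the chloro and fluoro members have a halogen on C10, and the propanoyl and ethoxycarbonyl members have a carbonyl carbon there.

What order of barriers could one read from the drawings alone? The forecaster reasoned that the order would depend on how well each group supports the ketene end forming at C10 and the negative charge building there. The forecaster judged that a carbonyl group on C10 would conjugate with the forming ketene and spread that charge over an extra oxygen. The forecaster argued that a ketone should be a stronger acceptor than an ester. It reasoned that the alkoxy oxygen of the ester would push electron density back into its carbonyl. The halogens were thought to lack this conjugation. The forecaster judged that chlorine would tolerate a cumulated neighbour reasonably. It thought that fluorine would be the worst group of the four, with lone pairs pushing into the ketene carbon. The barriers should then rise from the propanoyl member through the ethoxycarbonyl and chloro members to the fluoro member.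

Reasoning of this kind needs testing, and the heights of the climbs are what has to be known next. Energies are given in electronic energy at ωB97M-V/def2-TZVP//B3LYP-D3(BJ)/def2-SVP in the gas phase, unless something else is named, and a barrier is counted from the reactant at its lowest located minimum. The blind forecast that the barriers would rise in the order the propanoyl member, the ethoxycarbonyl member, the chloro member and the fluoro member does not hold: in rising order of the barrier in electronic energy above the reactant at its lowest located minimum at ωB97M-V/def2-TZVP//B3LYP-D3(BJ)/def2-SVP in the gas phase: the ethoxycarbonyl member, 28.3 kcal/mol; the propanoyl member, 29.6 kcal/mol; the chloro member, 33.2 kcal/mol, and the fluoro member, 33.7 kcal/mol, about the same. The four climbs cover a range of 5.4 kcal/mol between the lowest and the highest value of the barrier in electronic energy above the reactant at its lowest located minimum at ωB97M-V/def2-TZVP//B3LYP-D3(BJ)/def2-SVP in the gas phase in the series.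

What else differs from member to member? One candidate is the energy of the whole change from ring to two molecules. For that change, in rising order of the reaction energy in electronic energy between the separate, relaxed molecules of the two sides at ωB97M-V/def2-TZVP//B3LYP-D3(BJ)/def2-SVP in the gas phase: the propanoyl member, 11.0 kcal/mol; the ethoxycarbonyl member, 12.2 kcal/mol; the chloro member, 19.8 kcal/mol; the fluoro member, 23.7 kcal/mol. Does the reaction energy go along with the barrier here? Among the four members, in four of the five pairs that differ in both, the lower barrier in electronic energy above the reactant at its lowest located minimum at ωB97M-V/def2-TZVP//B3LYP-D3(BJ)/def2-SVP in the gas phase goes with the lower reaction energy between the separate, relaxed molecules of the two sides, in the other one with the higher.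

The next thing to examine is the geometry of the breaking ring. Charges are IAO charges and bond orders are Wiberg bond orders in the IAO basis, at B3LYP-D3(BJ)/def2-SVP. The transition state is late in all four members. How long is O2-C3 at that point? In rising order of the length of O2-C3 at the transition state: the ethoxycarbonyl member, 2.07 Å, and the propanoyl member, 2.09 Å, about the same; the chloro member, 2.16 Å; the fluoro member, 2.24 Å. Does the O2-C3 distance at the transition state go along with the barrier? Among the four members, in every pair that differs in both, the lower barrier in electronic energy above the reactant at its lowest located minimum at ωB97M-V/def2-TZVP//B3LYP-D3(BJ)/def2-SVP in the gas phase goes with the shorter O2-C3 distance at the transition state; in one further pair the barrier differs though that distance does not.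

The other breaking bond is C3-C7. In rising order of the length of C3-C7 at the transition state: the ethoxycarbonyl member, 2.09 Å, and the propanoyl member, 2.09 Å, about the same; the chloro member, 2.15 Å; the fluoro member, 2.25 Å. Does the C3-C7 distance at the transition state go along with the barrier? Among the four members, in every pair that differs in both, the lower barrier in electronic energy above the reactant at its lowest located minimum at ωB97M-V/def2-TZVP//B3LYP-D3(BJ)/def2-SVP in the gas phase goes with the shorter C3-C7 distance at the transition state; in one further pair the barrier differs though that distance does not.

Within a single member, the two bonds can also be set against each other. O2-C3 is further along than C3-C7 at the transition state of the ethoxycarbonyl member, and at the transition state of the propanoyl member, O2-C3 is further along than C3-C7. For the halogen pair, the calculation settles one case: at the transition state of the chloro member, O2-C3 is further along than C3-C7.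

And the carbon that leaves, what charge does it carry? In rising order of the charge on C3 at the transition state: the fluoro member, 0.23 e; the chloro member, 0.26 e, and the ethoxycarbonyl member, 0.27 e, and the propanoyl member, 0.27 e, about the same.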